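`CO[C@:11]12[CH:5]=[CH:1][C@H:6]([C:8](=O)[O:10]1)[C:2](C)=[C:3]2OC>>CO[c:11]1[cH:5][cH:1][cH:6][c:2](C)[c:3]1OC.O=[C:8]=[O:10]`

`CO[C:3]1=[C:2](C)[C@H:6]2[C:8](=O)[O:10][C@:11]1(C(F)(F)F)[CH:5]=[CH:1]2>>O=[C:8]=[O:10].CO[c:3]1[c:11](C(F)(F)F)[cH:5][cH:1][cH:6][c:2]1C`

Taken from left to right as drawn, the one reaction is a retro-Diels-Alder loss of carbon dioxide from the bicyclic adduct of a 2-pyrone and an alkyne and so is the other.

One group separates the two structures: on C11 the methoxy member carries a methoxy group and the trifluoromethyl member carries a trifluoromethyl group. On the left-hand side of each reaction stands one molecule, a six-membered carbon ring spanned by a two-atom ester bridge. That bridge runs from C6 through the carbonyl carbon C8 and the oxygen O10 to C11. On the right-hand side stand two molecules: a substituted benzene and carbon dioxide.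

Two bonds of the left-hand side are gone on the right: C6-C8 and C11-O10, the two ends of the bridge. No bond joins two atoms on the right that are unconnected on the left. O10-C8, a single bond in the bridge, rises to a double bond in carbon dioxide. C1-C5 and C2-C3 are drawn as the double bonds of the carbon ring on the left, and on the right they are bonds of the benzene ring. C6-C1, C6-C2, C5-C11 and C11-C3 are single bonds on the left and gain double-bond character in that benzene ring.

On the left-hand side the changed group sits on C11, an atom whose bond to O10 is lost. On the right-hand side it stands on the same carbon, now a member of the benzene ring and free of the bridge oxygen.

Lower means further towards the negative; at 1.0 kcal/mol or less apart, two reaction energies are too close to call; the same structures, those optimised in the gas phase, are used in both media; right-hand side less left-hand side, taken between the separate, relaxed molecules of the two sides: that is either member's reaction energy; only the medium changes; the reaction energies stay electronic and at B3LYP-D3(BJ)/def2-SVP.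

Taken in the gas phase, the reaction energy is -42.9 kcal/mol in the methoxy member's case and -49.5 kcal/mol in the trifluoromethyl member's: a difference of 6.6 kcal/mol, and the trifluoromethyl member lies lower.

In a conductor-like polarizable continuum model of acetonitrile the methoxy member shows a reaction energy of -41.5 kcal/mol, the trifluoromethyl member one of -47.0 kcal/mol: the trifluoromethyl member is lower in reaction energy by 5.5 kcal/mol.

Run the trifluoromethyl member's reaction forwards and the methoxy member's backwards, on paper: the energy of that exchange is the trifluoromethyl member's reaction energy less the methoxy member's.

The step from the gas phase to the conductor-like model of acetonitrile changes the reaction energy of the methoxy member by +1.4 kcal/mol and that of the trifluoromethyl member by +2.5 kcal/mol; that takes the difference from -6.6 kcal/mol to -5.5 kcal/mol: a change of 1.1 kcal/mol.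

The count for this class covers 326 pairs built from 245 reactions: the median sizes are 3.1 kcal/mol for the shift of a reaction energy and 0.3 kcal/mol for the change of a difference; in eight pairs out of ten the change stays at 0.5 kcal/mol or less; 247 pairs can be ranked in the gas phase, and in the conductor-like model of acetonitrile the ranking is unchanged in 234, reversed in none and lost, as too close, in 13; this pair was itself counted.

For one more pair from the class, take the difference in the conductor-like model of acetonitrile to be its value in the gas phase: within 0.5 kcal/mol of that value eight times out of ten; the lower member stays the lower in 234 of 247 pairs that can be ranked; one reaction energy alone shifts by 3.1 kcal/mol in the median, at least double the 0.3 kcal/mol of a difference; whether the continuum model is right in itself, these counts do not say.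

For this pair the rule is off by 1.1 kcal/mol, a miss outside the 0.5 kcal/mol that covers eight pairs in ten; and the trifluoromethyl member keeps the lower reaction energy from the gas phase to the conductor-like model of acetonitrile.

How often such an estimate holds was counted on some computed cases of the class; for further cases it may hold less often.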